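The bonds to be made and broken are read off `[H]/N=[C:3](/C)[C:7](=C)[N:6]=[CH2:1]>>[H]/N=[C:3](/C)[N+:6](=[CH2:1])[C-:7]=C`: C3-N6 forms and C7-C3 breaks. The bonds that change in this step: a carbon-nitrogen bond forms and a carbon-carbon bond breaks; the members of its class, steps that start from one molecule, drawn from two public data sets and recomputed here, share this pattern. In the steps of one class the same bonds change and the same ones share an atom; the members have at most 10 non-hydrogen atoms. The reactant is an open chain of seven non-hydrogen atoms. C3 is the carbon of an imine: it carries a double bond to a nitrogen that bears one hydrogen, a methyl group, and a single bond to C7. C7 holds a terminal methylene group by a double bond and N6 by a single bond. N6 is the nitrogen of a second imine unit, double-bonded to C1, a methylene carbon with two hydrogens. C3 and N6 are both attached to C7, so the new bond joins two atoms that stand one atom apart in the reactant. The product has C3 on N6 in place of C7. N6 now has three neighbours, C1, C3 and C7, and a formal positive charge. C7 has two neighbours, N6 and its methylene carbon, and a formal negative charge. Electronic energies in the gas phase, barriers from the minimum at the reactant end of the path; both levels on geometries from B3LYP-D3(BJ)/def2-SVP. 77.9 kcal/mol at M06-2X/def2-TZVP, 80.4 kcal/mol at ωB97M-V/def2-TZVP: this step's barrier moves by +2.5 kcal/mol between the two. That move has a median of -0.6 kcal/mol in its class (297 steps computed alike) and runs from -1.4 kcal/mol to +2.3 kcal/mol in eight of ten: this step lies over the upper end of that span. Here the allowance outweighs the class's median move, -0.6 kcal/mol; what carries over to a next step computed alike is the barrier at M06-2X/def2-TZVP plus the class's median, with an allowance of 2.9 kcal/mol, as an estimate of the barrier at ωB97M-V/def2-TZVP: of the steps counted, eight of ten or more bear that out. If nothing is added, this step's barrier at M06-2X/def2-TZVP is 2.5 kcal/mol off the one at ωB97M-V/def2-TZVP; adding the median gives 77.3 kcal/mol and leaves 3.1 kcal/mol: outside the allowance; for this one step adding the median widens the miss. This step is itself among the 297 steps counted.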